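`Cl/[CH:5]=[CH:9]/[CH:8]=[CH2:6].O=C1C=CC(=O)[CH:2]=[C:7]1Cl`

Student: How high is the barrier when these two chlorinated molecules join into a new ring, and what does the transition state look like?

Tutor: Let us begin where a forecaster began who saw only the drawn structures. The forecaster pictured a cycloaddition in which the two ends of the diene add across one double bond of the quinone. As drawn, C6-C7 forms and C5-C2 forms, and a new six-membered ring results.

On the lengths, the forecaster reasoned that the chlorine on C7 would push lone-pair density onto C7 and would move the electron demand to C2, though this argument is probably mistaken, since such lone-pair donation enriches the far carbon, C2. It reasoned that C5 should remain easy to approach despite its own chlorine. The forecaster concluded that C5-C2 should be the shorter and more developed of the new bonds. To the forecaster, C7 was a reluctant carbon that already carries a chlorine, a carbonyl neighbour and the ring, so C6-C7 was expected to stay the longer one.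

On the barrier, the forecaster thought the quinone should react readily, but it thought the chlorine would deactivate the diene. It reasoned that the orientation would pair the diene ends against their natural polarity, and that the exo approach would forgo a stabilising overlap. The forecaster assumed an entropy cost for uniting two molecules as well. Because the forecaster judged that the reaction would release energy and that the new bonds would still be long, it expected an early transition state.

Now to the calculation. To fix the names, partner A is `[CH2:6]=[CH:8]/[CH:9]=[CH:5]/Cl`, which bears C5, C6, C8 and C9, and partner B is `O=C1C=CC(=O)[C:7](Cl)=[CH:2]1`, which bears C2 and C7. The reacting atoms form a ring of six atoms at the exo saddle point. The optimised structure there has C6-C7 at 2.19 Å at the transition state. For this bond, the forecast of 2.58 Å for C6-C7 was 0.39 Å too long. The other new bond appears as C5-C2 at 2.27 Å. The forecast of 2.14 Å for C5-C2 was 0.13 Å too short, which counts as a hit. However, the guess that C5-C2 would be the shorter of the new bonds did not hold.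

How far have the bonds come at that point? A convention is needed here: bond orders are Wiberg bond orders in the IAO basis and charges are IAO charges, at B3LYP-D3(BJ)/def2-SVP. By that count, C6-C7 has made 37% of its change in bond order at the transition state, and C5-C2 has made 35% of its change in bond order. The computed bond orders also yield a synchronicity of 0.97 at the transition state. Charge moves between the molecules too: partner A has given up 0.18 e of charge at the transition state. On the position of the saddle point, the blind forecast that the transition state would be early holds: this is an early transition state.

That leaves the height. For everything that comes next, energies are given in free energy (low modes after Grimme, 1 M) at ωB97M-V/def2-TZVP//B3LYP-D3(BJ)/def2-SVP in the gas phase, unless something else is named, and a barrier is counted from the separated molecules. The product side is reached with a -26.0 kcal/mol reaction energy in free energy (low modes after Grimme, 1 M) between the separate, relaxed molecules of the two sides at ωB97M-V/def2-TZVP//B3LYP-D3(BJ)/def2-SVP in the gas phase. The climb to the saddle point comes out as a barrier of 33.3 kcal/mol in free energy (low modes after Grimme, 1 M) above the separated molecules at ωB97M-V/def2-TZVP//B3LYP-D3(BJ)/def2-SVP in the gas phase. Set against this number, the blind forecast of 27.5 kcal/mol for the barrier in free energy (low modes after Grimme, 1 M) above the separated molecules at ωB97M-V/def2-TZVP//B3LYP-D3(BJ)/def2-SVP in the gas phase was 5.8 kcal/mol too low.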